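In `C1C[CH:9]1[CH2:5][Br:7]` the carbon C5 is a methylene group that carries the bromine Br7, and its neighbour C9 is a member of a three-membered ring and holds a single hydrogen, H9. The partner `C[S-:3]` is a methyl group on a sulfur atom, S3, with a formal negative charge. The products are `C[SH:3]`, `[Br-:7]` and `[CH2:5]=[C:9]1CC1`. Reading the two sides against each other shows what must happen: S3-H9 forms, H9-C9 breaks, C5-Br7 breaks, and C9-C5 rises to a double bond that stands outside the ring. All of this takes place in the same step, through a transition state whose shape is anti. How high does this saddle point lie above the two reactants, and how does the answer depend on the kind of energy in which it is quoted? A convention comes before any value: the level is ωB97M-V/def2-TZVP//B3LYP-D3(BJ)/ma-def2-SVP (with p functions on hydrogen) in a conductor-like polarizable continuum model of acetonitrile and the energies are given in electronic energy, unless something else is named; a barrier is counted from the separated molecules; the geometries were optimised in that medium too. For the bare potential surface the calculation finds a barrier in electronic energy above the separated molecules at ωB97M-V/def2-TZVP//B3LYP-D3(BJ)/ma-def2-SVP (with p functions on hydrogen) in a conductor-like polarizable continuum model of acetonitrile that comes to 23.0 kcal/mol. The vibrational ground states of saddle point and reactants come next, and going from electronic energy to electronic energy with zero-point energy at B3LYP-D3(BJ)/ma-def2-SVP (with p functions on hydrogen) in a conductor-like polarizable continuum model of acetonitrile lowers the barrier, counted from the separated molecules, by 3.1 kcal/mol. With this correction the step has a barrier in electronic energy with zero-point energy above the separated molecules at ωB97M-V/def2-TZVP//B3LYP-D3(BJ)/ma-def2-SVP (with p functions on hydrogen) in a conductor-like polarizable continuum model of acetonitrile that comes to 19.9 kcal/mol. The enthalpy of activation is the difference in enthalpy between the transition state and the reactants, that is, the electronic energy difference with zero-point energy and thermal terms added on both sides. On this scale the computed value is a barrier in enthalpy above the separated molecules at ωB97M-V/def2-TZVP//B3LYP-D3(BJ)/ma-def2-SVP (with p functions on hydrogen) in a conductor-like polarizable continuum model of acetonitrile that comes to 20.0 kcal/mol. What does the step to free energy do when two molecules meet in one saddle point? In the harmonic treatment, going from electronic energy to free energy (harmonic, 1 atm) at B3LYP-D3(BJ)/ma-def2-SVP (with p functions on hydrogen) in a conductor-like polarizable continuum model of acetonitrile raises the barrier, counted from the separated molecules, by 6.3 kcal/mol. The saddle point then stands at a barrier in free energy (harmonic, 1 atm) above the separated molecules at ωB97M-V/def2-TZVP//B3LYP-D3(BJ)/ma-def2-SVP (with p functions on hydrogen) in a conductor-like polarizable continuum model of acetonitrile that comes to 29.3 kcal/mol. Soft vibrations can be handled in another way, and with that choice going from electronic energy to free energy (low modes after Grimme, 1 atm) at B3LYP-D3(BJ)/ma-def2-SVP (with p functions on hydrogen) in a conductor-like polarizable continuum model of acetonitrile raises the barrier, counted from the separated molecules, by 7.1 kcal/mol. The resulting figure is a barrier in free energy (low modes after Grimme, 1 atm) above the separated molecules at ωB97M-V/def2-TZVP//B3LYP-D3(BJ)/ma-def2-SVP (with p functions on hydrogen) in a conductor-like polarizable continuum model of acetonitrile that comes to 30.1 kcal/mol. The remaining choice is the standard state to which the free energies refer. With the treatment of the soft vibrations kept, the optimised structures yield a barrier in free energy (low modes after Grimme, 1 M) above the separated molecules at ωB97M-V/def2-TZVP//B3LYP-D3(BJ)/ma-def2-SVP (with p functions on hydrogen) in a conductor-like polarizable continuum model of acetonitrile that comes to 28.2 kcal/mol. For the harmonic treatment in the same standard state, the same saddle point has a barrier in free energy (harmonic, 1 M) above the separated molecules at ωB97M-V/def2-TZVP//B3LYP-D3(BJ)/ma-def2-SVP (with p functions on hydrogen) in a conductor-like polarizable continuum model of acetonitrile that comes to 27.4 kcal/mol.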